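`CC=[C:8]=[O:4].CC(C)[C:5](C)=[C:3]=O`

The forecaster's first thought on seeing the two structures was that C5 should attack C8. It reasoned that the two alkyl groups on C5 should push that carbon into the attack. It expected C8, the central carbon of the other ketene, to be very electrophilic. The forecaster pictured O4 swinging onto C3 much later, once the oxygen carried partial negative charge.

What would the two new contacts look like at the saddle point? The forecaster expected a short C5-C8 distance at the transition state and a long C3-O4 distance.

How high should the climb be? The forecaster thought that the two alkyl groups on C5 should also hamper the approach, since a quaternary centre would form there. It expected the barrier above a complex of the two ketenes to carry that cost.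

And what of the look of the transition state? The forecaster concluded that it should be central, with one bond on its way and the ring still open.

Now the calculation, beginning with what the drawings alone can tell.

As drawn, from left to right, this step is a [2+2] cycloaddition of two ketenes to a 4-alkylidene beta-lactone (the diketene type).

Partner A is `CC=[C:8]=[O:4]`, which bears O4 and C8, and partner B is `C[C:5](=[C:3]=O)C(C)C`, which bears C3 and C5. The product holds a four-membered ring. Two new bonds must form to close it, C5-C8 and C3-O4. C5 becomes the ring carbon with the methyl group and the isopropyl group, and C3 becomes the carbonyl carbon of the lactone. C8 stays joined by a double bond to the carbon with the methyl group, outside the ring.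

What does the path between the two ends look like? Along the path the bonds change in one stage, through a saddle point with a single imaginary frequency of 359i cm-1.

How long are the two new contacts at that point? The optimised structure has C5-C8 at 1.74 Å at the transition state. The forecast of 2.05 Å for C5-C8 is 0.31 Å longer than the calculated value. The second contact stands with C3-O4 at 2.41 Å. The forecast of 2.45 Å for C3-O4 is 0.04 Å longer than the calculated value and counts as a hit.

Which atoms carry the motion across the saddle point? C5-C8 makes up 46% of the stretching of the two forming bonds in the imaginary mode, and C3-O4 makes up 54% of the stretching of the two forming bonds in the imaginary mode. At the other end of the path the finished ring has C5-C8 at 1.52 Å at the product end of the path and C3-O4 at 1.39 Å.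

Bond orders come next, for all four bonds on the list of changes. The charges are IAO charges and the bond orders are of Wiberg's kind, in the IAO basis, at B3LYP-D3(BJ)/def2-SVP. The two forming bonds carry a bond order of 0.62 for C5-C8 at the transition state and a bond order of 0.12 for C3-O4. The two bonds inherited from the ketenes carry a bond order of 1.21 for C5-C3 and a bond order of 1.47 for C8-O4. C5-C8 has made 64% of its change in bond order, and C3-O4 has made 11% of its change in bond order. The two forming bonds have made 38% of their change in bond order on average. The blind forecast that the transition state would be central does not hold: the saddle point is early. On the sequence of the two bonds, along the path C3-O4 lags behind C5-C8, with a synchronicity of 0.30 at the transition state.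

Which way does charge travel between the two molecules? Partner A has taken up 0.48 e of charge at the transition state, and partner B has given up 0.48 e of charge at the transition state.

Which pairing of frontier orbitals lies closer in energy? Partner A has the HOMO of partner A at -6.2 eV at B3LYP-D3(BJ)/def2-SVP and the LUMO of partner A at -1.0 eV at B3LYP-D3(BJ)/def2-SVP. Partner B has the HOMO of partner B at -5.9 eV at B3LYP-D3(BJ)/def2-SVP and the LUMO of partner B at -0.8 eV at B3LYP-D3(BJ)/def2-SVP. The gap from the HOMO of partner B to the LUMO of partner A at B3LYP-D3(BJ)/def2-SVP, 4.9 eV, is smaller than the gap from the HOMO of partner A to the LUMO of partner B at B3LYP-D3(BJ)/def2-SVP, 5.4 eV.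

What remains is the energy of the step. Barriers are counted from the complex of the two partners; unless something else is named they are given in electronic energy, in the gas phase, at PBE0-D3(BJ)/def2-TZVP//B3LYP-D3(BJ)/def2-SVP.

Which partner pays for the bending into the shape of the saddle point? The electronic distortion energy of partner B at B3LYP-D3(BJ)/def2-SVP in the gas phase, 14.0 kcal/mol, is smaller than that of partner A, 29.0 kcal/mol. Against these two costs stands an electronic interaction energy of -26.9 kcal/mol between the two distorted partners at the transition state at B3LYP-D3(BJ)/def2-SVP in the gas phase.

How do the two ends of the path compare? Across the whole step the calculation finds a -33.2 kcal/mol reaction energy in electronic energy between the minima at the two ends of the path at PBE0-D3(BJ)/def2-TZVP//B3LYP-D3(BJ)/def2-SVP in the gas phase.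

How high, then, is the climb itself? The barrier in electronic energy above the complex of the two partners in the gas phase, always with the saddle point and the minima on both sides as optimised at B3LYP-D3(BJ)/def2-SVP, comes to 20.7 kcal/mol at B3LYP-D3(BJ)/def2-SVP, 19.8 kcal/mol at B3LYP-D3(BJ)/6-31G(d), 19.7 kcal/mol at M06-2X/6-31G(d), 20.7 kcal/mol at ωB97X-D/def2-SVP and 17.8 kcal/mol at PBE0-D3(BJ)/def2-TZVP. The blind forecast of 27.0 kcal/mol for the barrier in electronic energy above the complex of the two partners at PBE0-D3(BJ)/def2-TZVP//B3LYP-D3(BJ)/def2-SVP in the gas phase lies 9.2 kcal/mol over the calculated value.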